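Two bonds have to be made and one broken in `Fc1cc(F)cc([C:1]#[CH:2])c1.C[S:5][OH:6]>>C[S@:5]([C:1](c1cc(F)cc(F)c1)=[CH2:2])=[O:6]`: C2-H6 forms, C1-S5 forms, and O6-H6 breaks. Let us read the atoms on the board. H6 starts on O6 and ends on the terminal carbon C2. S5, which carries a methyl group, ends on C1, the alkyne carbon that bears the difluorophenyl ring. O6 stays on S5 and is the sulfoxide oxygen of the product. The triple bond between C1 and C2 on the left is drawn as a double bond on the right, and the bond between S5 and O6 goes from single to double.

As drawn, from left to right, this step is a syn addition of a sulfenic acid to an alkyne over five centres, giving the vinyl sulfoxide.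

The saddle point and the minima on both sides come from optimisation at B3LYP-D3(BJ)/def2-SVP, and every other level we write up today is a single point on those geometries. That leaves us three questions. How high does this saddle point stand above the two molecules at the geometry's own level? What does each of the other levels give for it? And how far does each of those barriers lie from the geometry's own number?

What follows is electronic energy at B3LYP-D3(BJ)/def2-SVP in the gas phase, with each barrier counted from the separated molecules, wherever nothing else is named. Our starting number on the board is a 6.2 kcal/mol barrier above the separated molecules, in electronic energy at B3LYP-D3(BJ)/def2-SVP in the gas phase.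

Now we keep the geometries and change the level, beginning with the two levels that share a basis set. The first of them brings a 13.7 kcal/mol barrier above the separated molecules, in electronic energy at B3LYP/6-31G(d)//B3LYP-D3(BJ)/def2-SVP in the gas phase. Its partner on that basis set brings a 12.4 kcal/mol barrier above the separated molecules, in electronic energy at M06-2X/6-31G(d)//B3LYP-D3(BJ)/def2-SVP in the gas phase. We turn next to the basis set of the geometry's own level, where the calculation has an 11.5 kcal/mol barrier above the separated molecules, in electronic energy at ωB97X-D/def2-SVP//B3LYP-D3(BJ)/def2-SVP in the gas phase. Another level on that basis set gives a 3.7 kcal/mol barrier above the separated molecules, in electronic energy at PBE0-D3(BJ)/def2-SVP//B3LYP-D3(BJ)/def2-SVP in the gas phase. One more basis set completes the column: a 4.5 kcal/mol barrier above the separated molecules, in electronic energy at PBE0-D3(BJ)/def2-TZVP//B3LYP-D3(BJ)/def2-SVP in the gas phase.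

Where does the product side lie at each of these levels? We open this column with a -27.1 kcal/mol reaction energy between the separate, relaxed molecules of the two sides, in electronic energy at B3LYP-D3(BJ)/def2-SVP in the gas phase. In the same order as before, we write down a -23.8 kcal/mol reaction energy between the separate, relaxed molecules of the two sides, in electronic energy at B3LYP/6-31G(d)//B3LYP-D3(BJ)/def2-SVP in the gas phase. Beside it goes a -26.6 kcal/mol reaction energy between the separate, relaxed molecules of the two sides, in electronic energy at M06-2X/6-31G(d)//B3LYP-D3(BJ)/def2-SVP in the gas phase. Next comes a -26.0 kcal/mol reaction energy between the separate, relaxed molecules of the two sides, in electronic energy at ωB97X-D/def2-SVP//B3LYP-D3(BJ)/def2-SVP in the gas phase. Then we note a -31.7 kcal/mol reaction energy between the separate, relaxed molecules of the two sides, in electronic energy at PBE0-D3(BJ)/def2-SVP//B3LYP-D3(BJ)/def2-SVP in the gas phase. The last entry is a -38.0 kcal/mol reaction energy between the separate, relaxed molecules of the two sides, in electronic energy at PBE0-D3(BJ)/def2-TZVP//B3LYP-D3(BJ)/def2-SVP in the gas phase.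

That brings us back to the saddle point and to our third question, taken level by level in the same order.

Set against B3LYP-D3(BJ)/def2-SVP, B3LYP/6-31G(d)//B3LYP-D3(BJ)/def2-SVP raises the barrier, counted from the separated molecules, by 7.5 kcal/mol; both barriers are in electronic energy in the gas phase. We step to its partner on that basis set. Set against B3LYP-D3(BJ)/def2-SVP, M06-2X/6-31G(d)//B3LYP-D3(BJ)/def2-SVP raises the barrier, counted from the separated molecules, by 6.2 kcal/mol; both barriers are in electronic energy in the gas phase. Now the levels on the geometry's own basis set. Set against B3LYP-D3(BJ)/def2-SVP, ωB97X-D/def2-SVP//B3LYP-D3(BJ)/def2-SVP raises the barrier, counted from the separated molecules, by 5.3 kcal/mol; both barriers are in electronic energy in the gas phase. Set against B3LYP-D3(BJ)/def2-SVP, PBE0-D3(BJ)/def2-SVP//B3LYP-D3(BJ)/def2-SVP lowers the barrier, counted from the separated molecules, by 2.5 kcal/mol; both barriers are in electronic energy in the gas phase. One entry remains on the board. Set against B3LYP-D3(BJ)/def2-SVP, PBE0-D3(BJ)/def2-TZVP//B3LYP-D3(BJ)/def2-SVP lowers the barrier, counted from the separated molecules, by 1.7 kcal/mol; both barriers are in electronic energy in the gas phase. Outside that comparison, ωB97M-V/def2-TZVP, which benchmarks usually find more accurate, gives this step a barrier of 12.3 kcal/mol and a reaction energy of -31.7 kcal/mol on the same geometries.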